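`C[C:4](=O)[C@@:7]1(c2ccoc2)[CH:8]=[CH:6][CH:3]=[CH:5]1`

The ring carbon C7 carries two groups: an acetyl group, bound through its carbonyl carbon C4, and a furan ring. Its ring neighbours C8 and C5 each carry one hydrogen, and each is the end of a ring double bond, C8-C6 and C3-C5. The ring is drawn with five carbons.

The reaction as drawn is `C[C:4](=O)[C@@:7]1(c2ccoc2)[CH:8]=[CH:6][CH:3]=[CH:5]1>>C[C:4](=O)[C@@H:8]1[C:7](c2ccoc2)=[CH:5][CH:3]=[CH:6]1`.

The step drawn here, read from left to right, is a [1,5]-sigmatropic shift of an acyl group around a cyclopentadiene ring.

Read across the arrow, C4-C8 forms and C4-C7 breaks. C8-C6 drops to a single bond, C3-C5 drops to a single bond, C7-C5 rises to a double bond and C6-C3 rises to a double bond. On the right, C8 carries the acetyl group and its hydrogen, and C7 keeps the furan ring. Neither the furan ring nor the methyl group of the acetyl changes in the drawing.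

The forecaster reasoned that an acetyl group would migrate well. It reasoned that C4 would use an empty orbital to bridge C7 and C8, and that the carbonyl oxygen would carry the charge drift. The forecaster expected the furan ring to end up conjugated with the ring diene, and that would make the step downhill. A downhill step should have its barrier lowered further. The forecaster pictured C4 bound to both ring carbons at the saddle point. It concluded that C4-C7 and C4-C8 would change together. The bridged geometry should keep the saddle point central. The path would run in one smooth stage, with no plateau.

What does the calculation find along the path? What follows is electronic energy at B3LYP-D3(BJ)/def2-SVP in the gas phase wherever nothing else is named, with each barrier counted from the minimum at the reactant end of the path. By bond order is meant the Wiberg bond order in the IAO basis, by charge the IAO charge.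

Follow C4 between C7 and C8: at 50% of the stretch of the path in which the bonds change the electronic energy at B3LYP-D3(BJ)/def2-SVP in the gas phase is 18.3 kcal/mol above the minimum at the reactant end of the path, with C4-C8 at 2.02 Å (bond order 0.33), C4-C7 at 1.98 Å (0.39).

Where does the transition state lie? The transition state comes at 51% of the stretch of the path in which the bonds change. The blind forecast that the transition state would be central holds: the two forming and breaking bonds have made 48% of their change in bond order at the transition state, on average: by that measure (under 40% early, over 60% late) it is central; where it lies on the way, in per cent of the stretch, is another measure.

How high is the barrier? The calculation gives a barrier of 22.5 kcal/mol in electronic energy above the minimum at the reactant end of the path at ωB97M-V/def2-TZVP//B3LYP-D3(BJ)/def2-SVP in the gas phase. On the path itself the calculation finds a barrier of 18.3 kcal/mol in electronic energy above the minimum at the reactant end of the path at B3LYP-D3(BJ)/def2-SVP in the gas phase. The blind forecast of 18.0 kcal/mol for the barrier in electronic energy above the minimum at the reactant end of the path at B3LYP-D3(BJ)/def2-SVP in the gas phase lies 0.3 kcal/mol under the calculated value and counts as a hit.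

And the sequence of the two bonds? The blind forecast that the two bonds would change together along the path is left without a verdict here.

As for the form of the path, the forecast that the path would run in one stage holds: along the path the bonds change in one stage.

Then C8 is the atom to watch: at 97% of the stretch of the path in which the bonds change the electronic energy at B3LYP-D3(BJ)/def2-SVP in the gas phase is 0.1 kcal/mol below the minimum at the reactant end of the path, with C4-C8 at 1.58 Å (bond order 0.86), C4-C7 at 2.30 Å (0.05).

At 97% of that stretch the path is not yet at its end: the energy there lies 6.0 kcal/mol above the minimum at the product end of the path. The step has a -6.1 kcal/mol reaction energy in electronic energy between the minima at the two ends of the path at B3LYP-D3(BJ)/def2-SVP in the gas phase.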